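`CC(=O)[CH:7]=[N+:8]=[N-:1].C[C:2]#[C:9]Br`

What bonds have to be made and broken between the labelled atoms C7, N8, N1, C2 and C9? You read them off the reaction as drawn: `CC(=O)[CH:7]=[N+:8]=[N-:1].C[C:2]#[C:9]Br>>CC(=O)[C@@H:7]1[N:8]=[N:1][C:2](C)=[C:9]1Br`. The step drawn here, read from left to right, is a 1,3-dipolar cycloaddition of a diazo compound to an alkyne.

Who are the partners? On the left you have `CC(=O)[CH:7]=[N+:8]=[N-:1]`, in which C7 bears one hydrogen and an acetyl group and stands in a chain of three atoms, C7, N8 and N1, joined by double bonds; N8 carries the formal plus charge and N1 the formal minus charge. Its partner is `C[C:2]#[C:9]Br`, an alkyne whose triple bond C9-C2 has a bromine on C9 and a methyl group on C2. And on the right? You have one molecule, `CC(=O)[C@@H:7]1[N:8]=[N:1][C:2](C)=[C:9]1Br`, with a five-membered ring of C7, N8, N1, C2 and C9 and no formal charges. Which bonds are new? C7-C9 forms, joining the diazo carbon to the alkyne carbon with the bromine, and N1-C2 forms, joining the end nitrogen to the alkyne carbon with the methyl group. Which are gone? You find no bond lost outright between these atoms; C7-N8 drops to a single bond, and C9-C2 is a double bond in place of a triple one. What does C7 carry now? It has four different neighbours, hydrogen, the acetyl carbon, N8 and C9, and the drawing gives it a defined configuration.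

Each reaction energy is taken between the separate, relaxed molecules of the two sides; the comparison is of electronic energies in the gas phase; the two levels differ in how the energy is computed, not in the structures: the geometries are those of B3LYP-D3(BJ)/def2-SVP. At B3LYP-D3(BJ)/def2-SVP this step's reaction energy is -49.9 kcal/mol; at ωB97M-V/def2-TZVP it is -53.0 kcal/mol; that is a shift of -3.1 kcal/mol. Over 479 counted steps of this class, the same change of level shifts the reaction energy by -2.4 kcal/mol in the median, by -4.2 kcal/mol to -0.6 kcal/mol in eight of ten; this step, one of those counted, lies inside that span. With a further step of this class in hand, take 2.4 kcal/mol off its reaction energy at B3LYP-D3(BJ)/def2-SVP to estimate the one at ωB97M-V/def2-TZVP, usually to within 1.8 kcal/mol, that span's farthest reach from its median; such a margin covers the move from one level to the other and says nothing of the error left at the second. This step by the rule: -49.9 kcal/mol less 2.4 kcal/mol comes to -52.3 kcal/mol; at ωB97M-V/def2-TZVP the calculation gives -53.0 kcal/mol, a gap of 0.7 kcal/mol, inside the margin.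

How often such an estimate holds was counted on some computed cases of the class; for further cases it may hold less often.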